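What does the step `CO[c:6]1o[cH:7][cH:2][cH:1]1.c1csc([CH:5]=[O:9])c1>>CO[C@:6]12O[C@H:7]([CH:2]=[CH:1]1)[C@@H:5](c1cccs1)[O:9]2` make of its two molecules, and what stands at its reacting atoms? In the first molecule, C6 of a five-membered furan ring bears a methoxy group and stands next to the ring oxygen; C7, the other carbon beside that oxygen, bears a hydrogen. The second molecule is an aldehyde: C5 bears a hydrogen and a thiophene ring, joined through a ring carbon next to sulfur, and is double-bonded to O9.

The step drawn here, read from left to right, is a hetero-Diels-Alder reaction of a diene with a heterodienophile.

The furan carbons C6, C1, C2 and C7 are the diene, and C5 with O9 is the heterodienophile. The product side holds one bicyclic molecule. C7-C5 and C6-O9 form as new bonds. The new ring has six atoms: C6, C1, C2, C7, C5 and O9. The furan oxygen now bridges C6 and C7. No bond breaks. C2-C1 rises to a double bond. C7-C2 drops to a single bond, as does C1-C6, and C5-O9 drops to a single bond too. In the product, C6 carries the methoxy oxygen, the bridging oxygen, O9 and C1. C7 carries a hydrogen, the bridging oxygen, C2 and C5. C5 carries a hydrogen, the thiophene ring, C7 and O9.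

Each reaction energy is taken between the separate, relaxed molecules of the two sides; both levels are run on one set of geometries, from B3LYP-D3(BJ)/def2-SVP; the energies are electronic, in the gas phase. This step's reaction energy is 2.5 kcal/mol at B3LYP-D3(BJ)/def2-SVP and 7.8 kcal/mol at B3LYP-D3(BJ)/def2-TZVP: the reaction energy shifts by +5.3 kcal/mol. For this class (648 counted steps), the shift has its median at +6.6 kcal/mol; +4.2 kcal/mol to +7.8 kcal/mol holds eight of ten; this step is among those counted and lies inside that span. For a further step of this class, the estimate of the reaction energy at B3LYP-D3(BJ)/def2-TZVP is the value at B3LYP-D3(BJ)/def2-SVP plus 6.6 kcal/mol, allowing 2.4 kcal/mol (how far the span above reaches from its median); what the margin covers is the shift's spread among the counted steps, not the error of either level. On this step: 2.5 kcal/mol plus 6.6 kcal/mol gives 9.1 kcal/mol; at B3LYP-D3(BJ)/def2-TZVP the calculation gives 7.8 kcal/mol, a gap of 1.3 kcal/mol, inside the margin. B3LYP-D3(BJ)/def2-TZVP puts this step's reaction energy too high: on the same geometries ωB97M-V/def2-TZVP gives -3.2 kcal/mol. In electronic energy the step is therefore downhill, not uphill.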